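The left side of `Fc1ccc(-c2ccc([C:3]3=[CH:6][C:2](=[O:10])[C:1](=[O:8])[O:5]3)cc2)cc1>>Fc1ccc(-c2ccc([C:3]([CH:6]=[C:2]=[O:10])=[O:5])cc2)cc1.[C-:1]#[O+:8]` is one molecule, a five-membered ring of four carbons and one oxygen that carries two adjacent carbonyl groups and an aryl substituent. The step drawn here, read from left to right, is a loss of carbon monoxide from a furan-2,3-dione to an alpha-oxoketene. In the reactant, C1 is a carbonyl carbon with O8 as its oxygen, and it is bonded to the ring oxygen O5 and to C2. C2 is the neighbouring ketone carbon, with O10 as its oxygen. C6 carries a single hydrogen. C3 bears the aryl group, a benzene ring whose para position holds a second benzene ring with a fluorine para to the link. The right side holds two molecules. One is carbon monoxide, `[C-:1]#[O+:8]`, made of C1 and O8, with a formal negative charge on C1 and a formal positive charge on O8. The other is the alpha-oxoketene `[O:10]=[C:2]=[CH:6][C:3](=[O:5])c1ccc(-c2ccc(F)cc2)cc1`, an open chain in which C3 is a ketone carbon with O5 as its oxygen, and C6 links C3 to the ketene unit of C2 and O10. O5-C1 breaks and C1-C2 breaks, which opens the ring and releases C1. No bond joins a new pair of atoms on the product side. O5-C3, single in the ring, rises to a double bond. C2-C6 rises to a double bond. C6-C3 drops to a single bond. C1-O8, drawn double in the ring, is drawn triple in carbon monoxide. The level is B3LYP-D3(BJ)/def2-SVP in the gas phase, for geometries and harmonic frequencies too; both reaction energies are taken between the separate, relaxed molecules of the two sides, the reactant side's energy being taken off the product side's; throughout this class one molecule becomes two. The electronic reaction energy of this step, 22.7 kcal/mol, becomes 18.3 kcal/mol with zero-point energy: the correction amounts to -4.4 kcal/mol. The correction is a change in zero-point energy, the energy that every vibration keeps even at absolute zero: one molecule ends as two, so some vibrations have turned into free motion, and the product side holds less zero-point energy. Whatever the class, over 8,144 computed steps in which one molecule becomes two, the largest with 24 non-hydrogen atoms, the median of the corrections is -3.8 kcal/mol and four in five fall between -5.0 kcal/mol and -2.4 kcal/mol; where no class is known, take 3.8 kcal/mol off the electronic reaction energy and keep a margin of 1.4 kcal/mol. -4.3 kcal/mol is the median correction of 350 counted steps of this one class; four in five of them lie from -4.5 kcal/mol to -3.9 kcal/mol; the step told here stands inside that range. The class's rule gives a further step's reaction energy with zero-point energy as its electronic reaction energy less 4.3 kcal/mol, give or take 0.4 kcal/mol (how far that range reaches from its median); the margins told here describe the correction's spread, not the reaction energy's accuracy. For this step the count of molecules alone leads to 18.9 kcal/mol, the calculation to 18.3 kcal/mol: a gap of 0.6 kcal/mol, inside the count's margin of 1.4 kcal/mol. The class's rule on this step: 22.7 kcal/mol less 4.3 kcal/mol gives 18.4 kcal/mol, 0.1 kcal/mol from the computed 18.3 kcal/mol, inside the class's margin of 0.4 kcal/mol; on this step the class's rule is the closer of the two. B3LYP-D3(BJ)/def2-SVP puts this step's electronic reaction energy too high: on the same geometries ωB97M-V/def2-TZVP gives +14.4 kcal/mol.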